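`CC[N:9]=[N+:6]=[N-:2].C/[CH:7]=[CH:8]/C>>CC[N:9]1[N:6]=[N:2][C@@H:8](C)[C@@H:7]1C`

`CC[N:9]=[N+:6]=[N-:2].CS(=O)(=O)/[CH:7]=[CH:8]/C>>CC[N:9]1[N:6]=[N:2][C@H:8](C)[C@H:7]1S(C)(=O)=O`

The pair shown is made of two reactions of a single class: from left to right as drawn, a 1,3-dipolar cycloaddition of an azide to an alkene each time.

Both reactions have the same azide on the left-hand side: ethyl azide, whose chain of three nitrogen atoms runs N9, N6, N2, with the ethyl group on N9. Beside it stands an alkene whose double bond joins C7 and C8, with a methyl group on C8. The right-hand side of each reaction is a single molecule, built on a ring of five atoms: N9, N6, N2, C8 and C7. Two bonds form and close this ring, N9-C7 and N2-C8. C7-C8 drops to a single bond, and N9-N6 drops to a single bond. The azide carries formal charges on N6 and N2; the ring carries none. The one group changed is the substituent on C7: a methyl group in the methyl member, and in the methylsulfonyl member a methylsulfonyl group bonded through its sulfur atom. On the left-hand side this group stands on an alkene carbon, and on the right-hand side on a ring carbon bonded to N9. On both sides it therefore stands directly on an atom whose bonds change, and next to C8, the other carbon whose bonds change.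

Structures are not part of the comparison: reactants and products are those optimised at B3LYP-D3(BJ)/def2-SVP for both levels; right-hand side less left-hand side, taken between the separate, relaxed molecules of the two sides: that is either member's reaction energy; two reaction energies within 1.0 kcal/mol of each other are too close to call; otherwise the more negative one is named as the lower; what is compared throughout is the electronic reaction energy in the gas phase.

The methyl member's reaction energy at B3LYP-D3(BJ)/def2-SVP amounts to -29.0 kcal/mol, the methylsulfonyl member's to -33.3 kcal/mol: a difference of 4.3 kcal/mol, and the methylsulfonyl member lies lower.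

Taken at B3LYP-D3(BJ)/def2-TZVP, the reaction energy is -22.6 kcal/mol in the methyl member's case and -23.8 kcal/mol in the methylsulfonyl member's, so that the methylsulfonyl member lies 1.2 kcal/mol lower.

The methylsulfonyl member's reaction energy less the methyl member's equals the energy of an exchange on paper, in which the methylsulfonyl member's reaction runs forwards and the methyl member's backwards.

The methyl member's reaction energy shifts by +6.4 kcal/mol between B3LYP-D3(BJ)/def2-SVP and B3LYP-D3(BJ)/def2-TZVP; the methylsulfonyl member's shifts by +9.5 kcal/mol; the difference reads -4.3 kcal/mol at B3LYP-D3(BJ)/def2-SVP and -1.2 kcal/mol at B3LYP-D3(BJ)/def2-TZVP and so changes by 3.1 kcal/mol.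

Within the class (490 counted pairs from 505 reactions), a pair's difference changes by a median of 0.4 kcal/mol, against 6.8 kcal/mol for a reaction energy alone, both as sizes; in eight pairs out of ten the change is 0.9 kcal/mol or less; of 350 pairs with a lower member at B3LYP-D3(BJ)/def2-SVP, that member is still the lower at B3LYP-D3(BJ)/def2-TZVP in 299, the other one in 1, and the call is too close in 50; this pair was itself counted.

If a further pair from the class is to be judged, estimate the difference at B3LYP-D3(BJ)/def2-TZVP by the one at B3LYP-D3(BJ)/def2-SVP; eight times out of ten the two lie within 0.9 kcal/mol; of the 350 ranked pairs the ranking survives in 299; one reaction energy alone shifts by 6.8 kcal/mol in the median, at least double the 0.4 kcal/mol of a difference; agreement between the two settings is counted; the accuracy of either level is a separate matter.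

In this pair the difference changes by 3.1 kcal/mol, outside the rule's 0.9 kcal/mol; the methylsulfonyl member stays the lower member, at B3LYP-D3(BJ)/def2-SVP and at B3LYP-D3(BJ)/def2-TZVP.

How often such an estimate holds was counted on some computed cases of the class; for further cases it may hold less often.

The reaction energies are better taken from ωB97M-V/def2-TZVP, which on the same geometries gives -32.4 kcal/mol for the methyl member and -32.5 kcal/mol for the methylsulfonyl member. By those values the two reaction energies are too close to rank.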